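`C[Si](C)(C)C[N:1]=[N+:8]=[N-:7].FC[C:6]#[CH:3]`

The azide chain runs N1, N8, N7. N1 carries a methylene group, and that methylene is bonded to a silicon atom with three methyl groups. N8, the central atom, bears the formal positive charge, and N7, the terminal atom, bears the formal negative charge. The alkyne has a triple bond between C6 and C3. C6 carries a methylene group with a fluorine atom on it, and C3 carries a hydrogen atom. Written out with labels, the step is `C[Si](C)(C)C[N:1]=[N+:8]=[N-:7].FC[C:6]#[CH:3]>>C[Si](C)(C)C[n:1]1[n:8][n:7][cH:3][c:6]1CF`.

The step drawn here, read from left to right, is a 1,3-dipolar cycloaddition of an azide to an alkyne. Two bonds form, N1-C6 and N7-C3. The product holds a five-membered ring that runs N1, N8, N7, C3, C6 and back to N1, so the silicon-bearing methylene group on N1 and the fluorine-bearing methylene group on C6 sit on neighbouring ring atoms. N1-N8, N8-N7 and C6-C3 stand in that ring too, and the formal charges of N8 and N7 are gone from the drawing of the product.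

Now to the path, from the reactant end. Read every energy as electronic energy at B3LYP-D3(BJ)/def2-SVP in the gas phase unless the sentence names something else, and every barrier as measured from the complex of the two partners. By bond order is meant the Wiberg bond order in the IAO basis.

Begin with the pairs that the new bonds join, N1 with C6 and N7 with C3. Once 2% of the stretch of the path in which the bonds change lies behind, the electronic energy at B3LYP-D3(BJ)/def2-SVP in the gas phase has come to 10.9 kcal/mol above the complex of the two partners; N1-C6 measures 2.47 Å (bond order 0.07), N7-C3 measures 2.48 Å (0.08).

The reacting atoms N1, N8, N7, C3 and C6 form a ring of five atoms at the transition state. Where on the stretch does that transition state lie? The transition state is reached at 31% of the stretch of the path in which the bonds change.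

How high does the climb to it go? The calculation finds a barrier in electronic energy above the complex of the two partners at B3LYP-D3(BJ)/def2-SVP in the gas phase that comes to 17.4 kcal/mol. Beside it stands a barrier in electronic energy above the complex of the two partners at ωB97M-V/def2-TZVP//B3LYP-D3(BJ)/def2-SVP in the gas phase that comes to 21.9 kcal/mol.

How far have the bond changes come at that point? Judged by how far the bond changes have come at the transition state, 22% on average (under 40% early, over 60% late), the transition state is early; the per cent of the stretch says where it lies on the way, which is another measure. The path runs in one stage.

What do N1-C6 and N7-C3 look like on the far side of the transition state? Once 51% of the stretch of the path in which the bonds change lies behind, the electronic energy at B3LYP-D3(BJ)/def2-SVP in the gas phase has come to 10.3 kcal/mol above the complex of the two partners; N1-C6 measures 2.03 Å (bond order 0.52), N7-C3 measures 1.85 Å (0.66).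

From the point at 51% of that stretch the energy has 81.1 kcal/mol yet to fall to the minimum at the product end of the path. For the step as drawn, the calculation gives a reaction energy of -70.8 kcal/mol in electronic energy between the minima at the two ends of the path at B3LYP-D3(BJ)/def2-SVP in the gas phase.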